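What could the forecaster see? Only the drawn structures, the list of changing bonds and the setting of the calculation; no length, no bond order and no energy. The reactant is `C=[C:9](C)[C:5](=O)[NH:3]CN`. In it N3 carries H3 and an aminomethyl group, and it is bonded to the carbonyl carbon C5. C5 in turn is bonded to C9, which bears a methyl group and a terminal methylene group. The products are `NC[N:3]=[C:5]=O` and `C=[CH:9]C`.

Which bonds must change? N3-H3 breaks, C5-C9 breaks, and C9-H3 forms. The atoms H3, N3, C5 and C9 make up the ring of four atoms at the transition state.

What height did the forecaster reason toward? The forecaster reasoned that a hydrogen shifted within so small a ring would find poor overlap at both the nitrogen and the carbon. It reasoned that the substituents would help the new isocyanate unit somewhat, and it thought that the departing alkene would offer hardly any stabilisation. A very high barrier was therefore expected.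

What look of the transition state did it picture? The forecaster judged that the bonds given up should outweigh those obtained, so that the transition state would be late. The carbon-carbon bond was expected to be largely severed. The bond from nitrogen to hydrogen was expected to be stretched substantially.

The saddle point and the energies are the RGD1 data set's: electronic energies at B3LYP-D3/TZVP in the gas phase, each side as the set optimised it, each molecule on its own. The set assigned the saddle point to this reaction with a trained classifier and reports no path followed from it at a DFT level. Bond orders (Wiberg, IAO basis) and IAO charges are ours, at B3LYP-D3(BJ)/def2-SVP on the set's geometries.

How long are the changing bonds at the saddle point? The optimised structure has N3-H3 at 1.51 Å at the transition state. The forecast of 1.35 Å for N3-H3 is 0.16 Å shorter than the calculated value.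

And the carbon-carbon bond? In the same structure one finds C5-C9 at 1.75 Å. On this distance, the forecast of 2.10 Å for C5-C9 is 0.35 Å longer than the calculated value. The new bond to hydrogen completes the ring, with C9-H3 at 1.26 Å.

How much bonding remains in the two breaking bonds? The bond orders speak to that: the bond order of N3-H3 at the transition state, 0.27, is smaller than that of C5-C9, 0.59. The bond between them in the ring shows a bond order of 1.49 for N3-C5 at the transition state.

How far has each bond come? As shares of the whole change, N3-H3 has made 70% of its change in bond order, and C5-C9 has made 38% of its change in bond order. N3-H3 is further along than C5-C9 at the transition state. For the forming bond, C9-H3 has made 50% of its change in bond order at the transition state. On average the three forming and breaking bonds stand at 53% of their change in bond order. Where that places the saddle point between the two sides: the blind forecast that the transition state would be late does not hold: this is a central transition state.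

How do the two sides compare in energy? The calculation gives a reaction energy of 20.0 kcal/mol. For the back reaction it yields a 57.8 kcal/mol reverse barrier above the separate products.

How high is the climb in the forward direction? The saddle point stands as a 77.8 kcal/mol barrier above the reactant. The blind forecast of 70.0 kcal/mol for the barrier lies 7.8 kcal/mol under the calculated value.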